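Start with what is drawn in `C=[C:3]1[O:2][C:7](=O)[C@:6]1(C)c1ccncc1`. This lactone has a four-membered ring. Going round it, C3 is bonded to O2, O2 to C7, C7 to C6, and C6 back to C3. C3 carries an exocyclic methylene group, so O2 is attached to an alkene carbon. C7 carries the carbonyl oxygen, so C7 and O2 make up the ester link. C6 is a quaternary carbon with four carbon neighbours: C3, C7, a methyl group and a pyridine ring joined through the carbon opposite the ring nitrogen.

The ring can come apart across opposite bonds in two ways, and each way gives two molecules. The first way is the loss of a ketene, `C=[C:3]1[O:2][C:7](=O)[C@:6]1(C)c1ccncc1>>C=[C:3]=[O:2].C[C:6](c1ccncc1)=[C:7]=O`. Here C6-C3 and C7-O2 break. C6-C7 rises to a double bond and O2-C3 rises to a double bond. The fragments are ketene itself, `C=[C:3]=[O:2]`, built on C3 and O2, and the methyl pyridyl ketene `C[C:6](=[C:7]=O)c1ccncc1`, built on C6 and C7. The second way is the loss of carbon dioxide, `C=[C:3]1[O:2][C:7](=O)[C@@:6]1(C)c1ccncc1>>C=[C:3]=[C:6](C)c1ccncc1.O=[C:7]=[O:2]`. Now C6-C7 and O2-C3 break. C6-C3 rises to a double bond and C7-O2 rises to a double bond. Out come the allene `C=[C:3]=[C:6](C)c1ccncc1`, built on C3 and C6, and carbon dioxide `O=[C:7]=[O:2]`, built on C7 and O2. Every ring bond is used in both paths: the two that break in one are the two that gain double-bond character in the other. The two paths are drawn from mirror images of the lactone, but either enantiomer can take either path.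

From these structures the forecaster reasoned that the methyl and pyridyl groups on C6 would support the electron deficiency or radical character developing there as C6-C3 stretched. The forecaster thought that C7-O2 would part readily as an ordinary ester bond. The forecaster expected that conjugation with the pyridine ring would help the methyl pyridyl ketene along the path. The forecaster argued that O2-C3 would be hard to break because conjugation with the exocyclic alkene should give it partial double-bond character. The forecaster reasoned that the payoff from carbon dioxide would come too late to be felt fully at the transition state. The forecaster expected that the loss of a ketene would have the lower barrier.

Energies are given in electronic energy at ωB97M-V/def2-TZVP//B3LYP-D3(BJ)/def2-SVP in the gas phase, unless something else is named, and a barrier is counted from the reactant at its lowest located minimum. For the two barriers, the blind forecast that the loss of a ketene path would have the lower barrier does not hold: the barrier in electronic energy above the reactant at its lowest located minimum at ωB97M-V/def2-TZVP//B3LYP-D3(BJ)/def2-SVP in the gas phase on the loss of a ketene path, 49.7 kcal/mol, and that on the loss of carbon dioxide path, 49.9 kcal/mol, are about the same.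

Next come the two transition states, one at a time. By bond order is meant the Wiberg bond order in the IAO basis, at B3LYP-D3(BJ)/def2-SVP. On the ketene side the bonds to watch are C6-C3 and C7-O2. C6-C3 has covered 39% of the way to its product bond order at the transition state of the loss of a ketene path, while C7-O2 has covered 85% of the way to its product bond order. On the carbon dioxide side the bonds to watch are C6-C7 and O2-C3. C6-C7 has covered 49% of the way to its product bond order at the transition state of the loss of carbon dioxide path, while O2-C3 has covered 74% of the way to its product bond order.

With both saddle points in view, back to the energy. The barrier in electronic energy above the reactant at its lowest located minimum at ωB97M-V/def2-TZVP//B3LYP-D3(BJ)/def2-SVP in the gas phase of the loss of carbon dioxide path and that of the loss of a ketene path lie 0.2 kcal/mol apart, which counts as about the same. The loss of a ketene path and the loss of carbon dioxide path lie too close to name a winner.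

How far has each path got overall? The mean share of their change in bond order that the two breaking bonds have made at the transition state of the loss of a ketene path, 62%, and that at the transition state of the loss of carbon dioxide path, 61%, are about the same. The transition state is late in both paths. The balance between the two breaking bonds is a separate question. At the transition state of the loss of a ketene path, C7-O2 is further along than C6-C3, and at the transition state of the loss of carbon dioxide path, C6-C7 is less advanced than O2-C3. The synchronicity puts one figure on each path. The synchronicity at the transition state of the loss of carbon dioxide path, 0.79, is larger than that at the transition state of the loss of a ketene path, 0.63.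

The product sides are a different matter: two ketenes on one hand, an allene and carbon dioxide on the other. The reaction energy in electronic energy between the separate, relaxed molecules of the two sides at ωB97M-V/def2-TZVP//B3LYP-D3(BJ)/def2-SVP in the gas phase on the loss of a ketene path, 26.0 kcal/mol, is higher than that on the loss of carbon dioxide path, -1.8 kcal/mol.

One more reading of the two barriers remains. The barrier in electronic energy above the reactant at its lowest located minimum at B3LYP-D3(BJ)/def2-SVP in the gas phase on the loss of a ketene path, 48.0 kcal/mol, is higher than that on the loss of carbon dioxide path, 46.2 kcal/mol.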